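Look at the drawing with me: `o1[cH:5][cH:4][cH:1][cH:7]1.C1CC[C:8](=[S:2])C1>>C1CC[C:8]2(C1)[C@@H:5]1O[C@@H:7]([CH:1]=[CH:4]1)[S:2]2`. What sits on the reacting atoms? C5 and C7 are the two ring carbons bonded to the ring oxygen of `[cH:1]1[cH:4][cH:5]o[cH:7]1`, and each carries one hydrogen. C8 is the thiocarbonyl carbon of `[S:2]=[C:8]1CCCC1`: it belongs to a five-membered carbon ring, has a methylene group on either side, and is doubly bonded to S2. Which bonds change? C5-C8 forms, and C7-S2 forms. C8-S2 drops to a single bond, C5-C4 and C1-C7 each drop to a single bond, and C4-C1 rises to a double bond.

As drawn, from left to right, this step is a hetero-Diels-Alder reaction of a diene with a thiocarbonyl compound.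

The saddle point and the minima on both sides were optimised at B3LYP-D3(BJ)/def2-SVP; every other level here is a single point on those geometries. What do you ask of them? How high is the barrier at each level, and how far does each level stand from the geometry's own?

Here the level is B3LYP-D3(BJ)/def2-SVP in the gas phase, energies are told in electronic energy and a barrier is measured from the separated molecules, save where something else is named.

Start at the geometry's own level, where the calculation gives a barrier of 12.4 kcal/mol at B3LYP-D3(BJ)/def2-SVP in the gas phase, in electronic energy, above the separated molecules. And with the dispersion term removed? On those geometries you find a barrier of 21.7 kcal/mol at B3LYP/def2-SVP//B3LYP-D3(BJ)/def2-SVP in the gas phase, in electronic energy, above the separated molecules. Next come single points with another functional and another basis set. One of them yields a barrier of 14.0 kcal/mol at M06-2X/6-311+G(d,p)//B3LYP-D3(BJ)/def2-SVP in the gas phase, in electronic energy, above the separated molecules. Its neighbour on the same basis set yields a barrier of 17.4 kcal/mol at ωB97X-D/6-311+G(d,p)//B3LYP-D3(BJ)/def2-SVP in the gas phase, in electronic energy, above the separated molecules. And the remaining level, with a basis set of its own? There you find a barrier of 15.9 kcal/mol at ωB97M-V/def2-TZVP//B3LYP-D3(BJ)/def2-SVP in the gas phase, in electronic energy, above the separated molecules.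

Now the reaction energies, in the same order. The geometry's own level has a reaction energy of -6.4 kcal/mol at B3LYP-D3(BJ)/def2-SVP in the gas phase, in electronic energy, between the separate, relaxed molecules of the two sides. With the dispersion term removed, the same geometries carry a reaction energy of 3.5 kcal/mol at B3LYP/def2-SVP//B3LYP-D3(BJ)/def2-SVP in the gas phase, in electronic energy, between the separate, relaxed molecules of the two sides. The next two levels have a reaction energy of -8.9 kcal/mol at M06-2X/6-311+G(d,p)//B3LYP-D3(BJ)/def2-SVP in the gas phase, in electronic energy, between the separate, relaxed molecules of the two sides and a reaction energy of -7.3 kcal/mol at ωB97X-D/6-311+G(d,p)//B3LYP-D3(BJ)/def2-SVP in the gas phase, in electronic energy, between the separate, relaxed molecules of the two sides. The remaining one has a reaction energy of -9.9 kcal/mol at ωB97M-V/def2-TZVP//B3LYP-D3(BJ)/def2-SVP in the gas phase, in electronic energy, between the separate, relaxed molecules of the two sides.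

Now set the barriers against the geometry's own level. What does the dispersion term do there? At B3LYP-D3(BJ)/def2-SVP, in electronic energy, the D3(BJ) dispersion term lowers the barrier, counted from the separated molecules, by 9.3 kcal/mol. And the others, in the same order? For the first of them, with B3LYP-D3(BJ)/def2-SVP as the reference, M06-2X/6-311+G(d,p)//B3LYP-D3(BJ)/def2-SVP gives a barrier, counted from the separated molecules, that is 1.6 kcal/mol higher, in electronic energy in the gas phase. For the next, with B3LYP-D3(BJ)/def2-SVP as the reference, ωB97X-D/6-311+G(d,p)//B3LYP-D3(BJ)/def2-SVP gives a barrier, counted from the separated molecules, that is 5.0 kcal/mol higher, in electronic energy in the gas phase. Finally, with B3LYP-D3(BJ)/def2-SVP as the reference, ωB97M-V/def2-TZVP//B3LYP-D3(BJ)/def2-SVP gives a barrier, counted from the separated molecules, that is 3.5 kcal/mol higher, in electronic energy in the gas phase.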